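What could the forecaster see, and what not? It saw the drawn structures, the bonds that change, the level and the medium; it saw no number from the calculation. The structures are these: `CC(C)C[N:9](C)C.C[CH2:1][Br:2]>>CC(C)C[N+:9](C)(C)[CH2:1]C.[Br-:2]`. The step drawn here, read from left to right, is a Menshutkin reaction (an amine with an alkyl halide). Partner A is `CC(C)C[N:9](C)C`, which bears N9, and partner B is `C[CH2:1][Br:2]`, which bears C1 and Br2. N9 carries two methyl groups and an isobutyl group. C1 is the methylene carbon of the ethyl group, and Br2 is bonded to it. N9-C1 forms and C1-Br2 breaks. Both molecules on the left are neutral. On the right N9 has a formal positive charge and Br2 stands as bromide.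

How high should the barrier be? The forecaster reasoned that the three alkyl groups would make N9 a good nucleophile. It thought that backside attack at the primary carbon C1 would be open. It expected bromide to be a good leaving group on a long, weak bond. The forecaster reasoned that the polar medium would ease the charge separation. It expected a cost to remain, since two neutral partners would have to create charge.

Where on the path should the saddle point lie, and what lengths should it have? The forecaster reasoned that bond formation to a neutral amine would have to be well advanced before bromide departed. It thought that a polar medium would shift the saddle point somewhat the other way. The forecaster concluded that the transition state would be central. It expected C1-Br2 to be stretched appreciably beyond its normal length. It pictured N9-C1 as longer than a full bond, within bonding range.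

What shape does the path take, and what are the two lengths? The path runs in one stage. The forming bond arrives at N9-C1 at 1.53 Å at the product end of the path. The optimised structure has N9-C1 at 2.34 Å at the transition state. The forecast of 2.10 Å for N9-C1 was 0.24 Å too short. The breaking bond begins with C1-Br2 at 2.01 Å at the reactant end of the path. The calculation then has C1-Br2 at 2.44 Å at the transition state. For this distance, the forecast of 2.45 Å for C1-Br2 was 0.01 Å too long, which counts as a hit.

How far have the two bonds come at the saddle point? Bond orders are Wiberg bond orders in the IAO basis, at B3LYP-D3(BJ)/ma-def2-SVP (with p functions on hydrogen). The computed structure carries an N9-C1 bond order of 0.27 at the transition state and a C1-Br2 bond order of 0.52. N9-C1 has covered 29% of the way to its product bond order, and C1-Br2 has covered 45% of the way to its product bond order. On average the two forming and breaking bonds stand at 37% of their change in bond order, with a synchronicity of 0.78 at the transition state. The blind forecast that the transition state would be central does not hold: the saddle point is early.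

Which frontier orbitals lie closest across the two partners? The gap from the HOMO of partner A to the LUMO of partner B at B3LYP-D3(BJ)/ma-def2-SVP (with p functions on hydrogen), 5.0 eV, is smaller than the gap from the HOMO of partner B to the LUMO of partner A at B3LYP-D3(BJ)/ma-def2-SVP (with p functions on hydrogen), 7.9 eV.

What does reaching the saddle point cost each partner? For the energies, what follows is electronic energy at PBE0-D3(BJ)/def2-TZVP on geometries from B3LYP-D3(BJ)/ma-def2-SVP (with p functions on hydrogen) in a conductor-like polarizable continuum model of acetonitrile wherever nothing else is named, with each barrier counted from the complex of the two partners; the geometries were optimised in that medium too. The electronic distortion energy of partner B at B3LYP-D3(BJ)/ma-def2-SVP (with p functions on hydrogen) in a conductor-like polarizable continuum model of acetonitrile, 16.1 kcal/mol, is larger than that of partner A, 2.5 kcal/mol. Set against that cost is an electronic interaction energy of -11.3 kcal/mol between the two distorted partners at the transition state at B3LYP-D3(BJ)/ma-def2-SVP (with p functions on hydrogen) in a conductor-like polarizable continuum model of acetonitrile. The step as a whole has a reaction energy in electronic energy between the minima at the two ends of the path at PBE0-D3(BJ)/def2-TZVP//B3LYP-D3(BJ)/ma-def2-SVP (with p functions on hydrogen) in a conductor-like polarizable continuum model of acetonitrile that comes to -27.8 kcal/mol.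

And how high is the barrier itself? With the saddle point and the minima on both sides kept as optimised at B3LYP-D3(BJ)/ma-def2-SVP (with p functions on hydrogen), the barrier in electronic energy above the complex of the two partners in a conductor-like polarizable continuum model of acetonitrile comes to 8.3 kcal/mol at B3LYP-D3(BJ)/ma-def2-SVP (with p functions on hydrogen), 8.8 kcal/mol at B3LYP-D3(BJ)/def2-TZVP, 12.7 kcal/mol at M06-2X/def2-TZVP, 13.0 kcal/mol at ωB97M-V/def2-TZVP and 11.5 kcal/mol at PBE0-D3(BJ)/def2-TZVP. The blind forecast of 22.0 kcal/mol for the barrier in electronic energy above the complex of the two partners at PBE0-D3(BJ)/def2-TZVP//B3LYP-D3(BJ)/ma-def2-SVP (with p functions on hydrogen) in a conductor-like polarizable continuum model of acetonitrile was 10.5 kcal/mol too high.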